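`C[C@@H]1C(=O)[O:5][CH2:9]1`

Start with the methylene carbon C9 in `C[C@H]1[CH2:9][O:5]C1=O`. It carries H9a and H9b, and its two remaining bonds run to the ring oxygen O5 and to the ring carbon that bears the methyl group and one hydrogen. And O5? It is the single-bonded oxygen of an ester group, so its other neighbour is the carbonyl carbon. What ring do you get if you count round from there? The methyl-bearing carbon, the carbonyl carbon, O5 and C9 make four atoms, and the molecule is a four-membered lactone. You can now read the whole reaction as drawn: `C[C@@H]1C(=O)[O:5][CH2:9]1>>C[C@@H]1C(=O)[O+:5]=[C-:9]1.[H][H]`. What is called its class here: steps of two public data sets, computed anew, whose bonds form, break and change in order between the same elements and in the same pattern as this one's.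

Which bonds change? Compare the two sides and you will find that two bonds break, C9-H9b and C9-H9a, so both hydrogens leave the same carbon. One bond forms in the same step, H9b-H9a, between those two hydrogens, and that gives the small product, the hydrogen molecule `[H][H]`. Now look at what remains of the lactone, `C[C@H]1[C-:9]=[O+:5]C1=O`. Its ring still has four atoms, and what is new lies between C9 and O5: C9-O5 rises to a double bond. As drawn, O5 now bears a formal positive charge, while C9 bears a formal negative charge and no hydrogen. Is the molecule as a whole charged? The two formal charges cancel, so it is neutral. And the rest of the ring? The carbonyl group, the methyl group and the hydrogen on the methyl-bearing carbon stand on both sides as drawn.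

Electronic energies in the gas phase, barriers from the minimum at the reactant end of the path; both levels on geometries from B3LYP-D3(BJ)/def2-SVP. Between B3LYP/def2-SVP and B3LYP-D3(BJ)/def2-SVP this step's barrier moves by -0.7 kcal/mol: from 97.7 kcal/mol to 97.0 kcal/mol. That move has a median of -0.7 kcal/mol in its class (75 steps computed alike) and runs from -0.9 kcal/mol to -0.5 kcal/mol in eight of ten: this step lies inside that span. For a next step of this class computed alike: add the class's median to the barrier at B3LYP/def2-SVP and allow for 0.2 kcal/mol: in eight of ten or more of these steps the sum lay that near the barrier at B3LYP-D3(BJ)/def2-SVP. For this step too the sum came within the allowance: 97.0 kcal/mol, 0.0 kcal/mol from its barrier at B3LYP-D3(BJ)/def2-SVP; without the median added the miss is 0.7 kcal/mol; this step is itself among the 75 steps counted.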